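A: Start with the drawn reactant, `N#[C:4][NH:9]C[CH:2]=[O:8]`. N9 bears one hydrogen, the cyano carbon C4 and a methylene group. That methylene leads on to the aldehyde carbon C2, which is double-bonded to O8.

B: And the product, `N#[C:4][O:8][CH:2]1C[NH:9]1`?

A: There N9, the methylene carbon and C2 make a ring of three atoms, and the cyano group sits on O8. Read bond by bond: N9-C2 forms, C4-O8 forms, N9-C4 breaks, and C2-O8 drops to a single bond.

B: So the cyano group passes from nitrogen to oxygen while nitrogen takes hold of the carbonyl carbon. Which atoms take part at the saddle point?

A: N9, C2, O8 and C4. At the saddle point these reacting atoms form a ring of four atoms.

B: Then the questions. How high is the barrier for this exchange? Where does the product lie against the reactant? And how far does each answer depend on the level chosen?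

A: A convention before any number: unless something else is named, an energy here is an electronic energy at B3LYP-D3(BJ)/def2-SVP in the gas phase, and a barrier is counted from the minimum at the reactant end of the path. That is also the level at which the saddle point and the two minima were optimised; every other level is a single point on those structures.

B: Begin with the geometry's own level.

A: For the climb the calculation finds a barrier of 81.0 kcal/mol in electronic energy above the minimum at the reactant end of the path at B3LYP-D3(BJ)/def2-SVP in the gas phase. Across the step it gives a 33.2 kcal/mol reaction energy in electronic energy between the minima at the two ends of the path at B3LYP-D3(BJ)/def2-SVP in the gas phase.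

B: Now the level whose name differs only by the missing dispersion term.

A: There the result is a barrier of 81.4 kcal/mol in electronic energy above the minimum at the reactant end of the path at B3LYP/def2-SVP//B3LYP-D3(BJ)/def2-SVP in the gas phase. As for the difference, in electronic energy in the gas phase, the change from B3LYP-D3(BJ)/def2-SVP to B3LYP/def2-SVP//B3LYP-D3(BJ)/def2-SVP moves the barrier, counted from the minimum at the reactant end of the path, by 0.4 kcal/mol, which counts as about the same. The two ends are separated by a 33.1 kcal/mol reaction energy in electronic energy between the minima at the two ends of the path at B3LYP/def2-SVP//B3LYP-D3(BJ)/def2-SVP in the gas phase.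

B: Next, the two levels with the other basis set. What do they say of the same saddle point?

A: One of them yields a barrier of 76.0 kcal/mol in electronic energy above the minimum at the reactant end of the path at M06-2X/def2-TZVP//B3LYP-D3(BJ)/def2-SVP in the gas phase. Set against the geometry's own level, in electronic energy in the gas phase, the change from B3LYP-D3(BJ)/def2-SVP to M06-2X/def2-TZVP//B3LYP-D3(BJ)/def2-SVP lowers the barrier, counted from the minimum at the reactant end of the path, by 5.0 kcal/mol.

B: And its reaction energy?

A: Computed there is a 26.4 kcal/mol reaction energy in electronic energy between the minima at the two ends of the path at M06-2X/def2-TZVP//B3LYP-D3(BJ)/def2-SVP in the gas phase.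

B: The remaining level, then. Reaction energy to begin with this time.

A: It comes out as a 29.6 kcal/mol reaction energy in electronic energy between the minima at the two ends of the path at ωB97M-V/def2-TZVP//B3LYP-D3(BJ)/def2-SVP in the gas phase.

B: And the barrier?

A: The single points put it as a barrier of 76.7 kcal/mol in electronic energy above the minimum at the reactant end of the path at ωB97M-V/def2-TZVP//B3LYP-D3(BJ)/def2-SVP in the gas phase.

B: What is the shift for this one?

A: Here, in electronic energy in the gas phase, the change from B3LYP-D3(BJ)/def2-SVP to ωB97M-V/def2-TZVP//B3LYP-D3(BJ)/def2-SVP lowers the barrier, counted from the minimum at the reactant end of the path, by 4.3 kcal/mol.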